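What I look at first on a drawing like `CO[C@@H:7]1[CH:3]=[C:9](C(C)C)[C:4]1=O>>CO/[CH:7]=[CH:3]\[C:9](C(C)C)=[C:4]=O` is what hangs on the ring. The ring has four atoms. C7 carries a methoxy group and one hydrogen, and it is joined to C3 and to the carbonyl carbon C4. C9 carries an isopropyl group and sits right beside C4, and the ring double bond runs from C9 to C3. C3 has only a hydrogen on it. So the methoxy group stands on one end of the ring bond C4-C7, and the isopropyl group stands on the neighbour of the other end.

On the right of the arrow the ring is gone. The chain now runs from the methoxy group through C7, C3 and C9 to C4, and the oxygen is still on C4. C9 keeps its isopropyl group. The stereocentre drawn at C7 has disappeared. Comparing the two sides, C4-C7 breaks, C4-C9 rises to a double bond, C3-C7 rises to a double bond and C9-C3 drops to a single bond. One bond goes and none is made between atoms that were apart.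

As drawn, from left to right, this step is an electrocyclic ring opening of a cyclobutenone to a vinylketene.

From these structures the forecaster reasoned that the cleavage and the shift of the double bonds would pass through a single transition state in one stage. The forecaster thought that the lone pair of the methoxy group should mix with the breaking bond and ease the opening. It expected a barrier somewhat under that of a plain cyclobutenone for that reason. The forecaster argued that making a ketene should cost about what opening the ring gives back, so the step would be neither strongly downhill nor strongly uphill. It expected the transition state to sit centrally along the path.

Now to the calculation. The level is B3LYP-D3(BJ)/def2-SVP in the gas phase and the energies are given in electronic energy, unless something else is named; a barrier is counted from the minimum at the reactant end of the path. By bond order is meant the Wiberg bond order in the IAO basis.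

The bond to watch along the path is C4-C7. Near the ring end of the path I read its length and its bond order. 6% into the stretch of the path in which the bonds change, the electronic energy at B3LYP-D3(BJ)/def2-SVP in the gas phase stands at 11.9 kcal/mol above the minimum at the reactant end of the path; C4-C7 is 1.73 Å long (bond order 0.81).

Next comes the top of the climb. Where on the path does it stand? The transition state comes at 51% of the stretch of the path in which the bonds change. And how far has the breaking bond gone by then? C4-C7 is half changed at 47% of that stretch. The blind forecast that the transition state would be central holds: judged by how far the bond changes have come, the transition state is central.

Does the path make one climb or several? The forecast that the path would run in one stage holds: the path runs in one stage.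

The height of the top is the number I care about most on any step. That top stands at a 33.4 kcal/mol barrier in electronic energy above the minimum at the reactant end of the path at B3LYP-D3(BJ)/def2-SVP in the gas phase. Beside it goes a 38.5 kcal/mol barrier in electronic energy above the minimum at the reactant end of the path at ωB97M-V/def2-TZVP//B3LYP-D3(BJ)/def2-SVP in the gas phase. The blind forecast of 25.0 kcal/mol for the barrier in electronic energy above the minimum at the reactant end of the path at B3LYP-D3(BJ)/def2-SVP in the gas phase lies 8.4 kcal/mol under the calculated value.

Now the far side of the top, with the same bond in view. 76% into the stretch of the path in which the bonds change, the electronic energy at B3LYP-D3(BJ)/def2-SVP in the gas phase stands at 24.5 kcal/mol above the minimum at the reactant end of the path; C4-C7 is 2.38 Å long (bond order 0.15). At 76% of that stretch the path is not yet at its end: the energy there lies 25.3 kcal/mol above the minimum at the product end of the path. The step has a -0.8 kcal/mol reaction energy in electronic energy between the minima at the two ends of the path at B3LYP-D3(BJ)/def2-SVP in the gas phase. With the geometries unchanged, a better level, ωB97M-V/def2-TZVP, gives this step a reaction energy of +2.6 kcal/mol. Whether the step is uphill or downhill therefore depends on the level.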